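`Clc1cc(Cl)c[n:2]c1.C1CC1[C:6](=[O:4])[O:9][OH:7]`

Bonds to make: N2-O7 and H7-O4. Bonds to break: O7-H7 and O7-O9. All of it in one drawing: `Clc1cc(Cl)c[n:2]c1.C1CC1[C:6](=[O:4])[O:9][OH:7]>>Clc1cc(Cl)c[n+:2]([O-:7])c1.C1CC1[C:6]([OH:4])=[O:9]`. The step drawn here, read from left to right, is an oxidation of a pyridine at nitrogen to its N-oxide by a peracid.

Reading the drawing. The first partner is a six-membered ring with N2 in it, chlorine on two ring carbons, and one ring carbon between N2 and each chlorine-bearing carbon. The second partner carries a three-membered carbon ring on C6. C6 has a double bond to O4 and a single bond to O9; O9 is joined to O7, and O7 holds H7. So the chain runs O4, C6, O9, O7, H7. O7 changes partner: it leaves O9 and ends up on N2, where the drawing puts a plus charge on N2 and a minus charge on O7. H7 leaves O7 and ends up on O4. On the right, O9-C6 rises to a double bond and C6-O4 drops to a single bond. The drawing puts all of this in the same step.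

Conventions for these notes. What follows is electronic energy at B3LYP-D3(BJ)/def2-SVP in the gas phase, with each barrier counted from the complex of the two partners, wherever nothing else is named. The bond orders are of Wiberg's kind, in the IAO basis and the charges are IAO charges.

Look at N2-O7 and O7-O9 here: 26% of the way along the stretch of the path in which the bonds change, the electronic energy at B3LYP-D3(BJ)/def2-SVP in the gas phase lies 24.3 kcal/mol above the complex of the two partners; N2-O7 measures 1.98 Å (bond order 0.26), H7-O4 measures 1.63 Å (0.14), O7-H7 measures 1.00 Å (0.72), O7-O9 measures 1.70 Å (0.68).

How high is the saddle point for moving O7 over to N2? The climb comes out as a 28.0 kcal/mol barrier in electronic energy above the complex of the two partners at B3LYP-D3(BJ)/def2-SVP in the gas phase. Beside it stands a 33.8 kcal/mol barrier in electronic energy above the complex of the two partners at ωB97M-V/def2-TZVP//B3LYP-D3(BJ)/def2-SVP in the gas phase.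

Where on the stretch does the transition state for this transfer of O7 lie? The transition state comes at 50% of the stretch of the path in which the bonds change. Is it early or late for the four bonds at N2, O7 and H7? Early or late is judged here by the bond orders: on average the four forming and breaking bonds have come 33% of their way at the transition state (early under 40%, late over 60%), which makes it early; the place on the way, in per cent of the stretch, is a second measure.

How does O7-O9 compare with the other bonds at that saddle point? O7-O9 is further along than N2-O7 at the transition state, and O7-O9 is further along than O7-H7 at the transition state. And O7-H7? At the transition state, O7-H7 is less advanced than N2-O7, and at the transition state, O7-H7 is less advanced than H7-O4.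

Do the four bonds change together or one after the other? Along the path O7-O9 changes before O7-H7, and along the path N2-O7 changes before H7-O4. Along the path the bonds change in one stage. Where does each bond reach the midpoint of its change? O7-O9 reaches half of its change at 45% of the stretch of the path in which the bonds change, and N2-O7 reaches half of its change at 60% of that stretch. H7-O4 reaches half of its change at 81% of that stretch, and O7-H7 reaches half of its change at 86% of that stretch.

For H7-O4 and O7-H7, look here: 98% of the way along the stretch of the path in which the bonds change, the electronic energy at B3LYP-D3(BJ)/def2-SVP in the gas phase lies 1.1 kcal/mol below the complex of the two partners; N2-O7 measures 1.38 Å (bond order 1.14), H7-O4 measures 1.03 Å (0.65), O7-H7 measures 1.50 Å (0.20), O7-O9 measures 2.28 Å (0.03).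

From the point at 98% of that stretch the energy has 25.2 kcal/mol yet to fall to the minimum at the product end of the path. The calculation gives a reaction energy of -26.3 kcal/mol in electronic energy between the minima at the two ends of the path at B3LYP-D3(BJ)/def2-SVP in the gas phase.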